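Which bonds change in the step `[c:7]1c(c(NC(c2ccc(CNc3nc(-c4cnccc4)ccn3)cc2)=O)ccc1OC[CH:3]=[CH2:2])N>>C(Nc1nccc(n1)-c1cccnc1)c1ccc(cc1)C(=O)Nc1ccc2OC[CH:3][CH2:2][c:7]2c1N`, how long are they at the transition state, and how high does the barrier lie?

C2-C7 has to form, and C2-C3, double in the reactant, becomes a single bond. Nothing in the drawn structures has to break outright. C7 is the ring carbon that bears the unpaired electron in the reactant; C2 is the terminal methylene carbon of the allyl group and C3 is its inner carbon. In the product the unpaired electron stands on C3, and the new ring runs through C7, C2, C3, the methylene carbon next to oxygen, the oxygen and the oxygen-bearing ring carbon.

As drawn, the step is an attack of an aryl radical on an allyl group that closes a six-membered ring.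

C7 has two ring neighbours: the carbon with the amino group and the carbon with the oxygen. The amide nitrogen stands one ring carbon beyond the amino group.

How far apart are C2 and C7 at the saddle point, and how far has C2-C3 stretched there? The double bond of the allyl group comes out with a C2-C3 distance of 1.32 Å at the reactant end of the path. The calculation places C2-C7 at 2.34 Å at the transition state, with C2-C3 measuring 1.35 Å at the saddle point. Next stand C2-C7 at 1.51 Å at the end of the path and C2-C3 at 1.48 Å at the product end.

How high does the barrier lie, and what is the energy of the whole step? For the energies, the scale is gas-phase electronic energy, from the starting minimum.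

The neural network potential OrbMol v2 provided the geometries and energies.

The ring closure costs a 5.9 kcal/mol barrier. The step as a whole has a reaction energy that comes to -39.7 kcal/mol between the minima at either end. The path was followed from one starting conformer. The potential imitates ωB97M-V with def2-TZVPD.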